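`C[Si](C)(C)C[C:4]1=[C:2](C(F)(F)F)[CH2:3][C:8](=[O:9])[CH2:7]1>>C[Si](C)(C)C[C:4]([C:2](C(F)(F)F)=[CH2:3])=[CH2:7].[C-:8]#[O+:9]`

`COc1cccc([C:4]2=[C:2](C(F)(F)F)[CH2:3][C:8](=[O:9])[CH2:7]2)c1>>COc1cccc([C:4]([C:2](C(F)(F)F)=[CH2:3])=[CH2:7])c1.[C-:8]#[O+:9]`

As drawn, from left to right, either reaction is a cheletropic loss of carbon monoxide from a cyclic ketone to a diene.

The single change between the two structures is the group on C4. In the (trimethylsilyl)methyl member that group is a methylene carbon bonded to a silicon atom, and the silicon carries three methyl groups. In the 3-methoxyphenyl member it is a benzene ring attached directly to C4, with a methoxy group meta to that attachment. Each reactant is a five-membered cyclic ketone with one carbon-carbon double bond in the ring. Around the ring, the carbonyl carbon C8, which bears O9, is flanked by the methylene carbons C3 and C7; C3 is bonded to C2, C7 to C4, and C2 and C4 share the double bond. C2 bears a trifluoromethyl group in both members. Two bonds break, C3-C8 and C7-C8, and none forms. C3-C2 and C4-C7 rise to double bonds, C2-C4 drops to a single bond, and C8-O9 passes from the double bond of the ketone to the triple bond of carbon monoxide. The changed group stands on an atom that keeps all three of its neighbours, next to C7, an atom that loses a bond. The products are carbon monoxide, made of C8 and O9, and an open-chain diene whose two terminal methylene carbons are C3 and C7, with the trifluoromethyl group on C2 and the changed group on C4.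

The two barriers have one kind of zero: the reactant at its lowest located minimum; every barrier below is an electronic energy in the gas phase; the energies at both levels rest on the geometries optimised at B3LYP-D3(BJ)/def2-SVP; no lower barrier is named where the two lie within 1.0 kcal/mol.

For the (trimethylsilyl)methyl member the barrier at M06-2X/def2-TZVP is 55.7 kcal/mol, for the 3-methoxyphenyl member it is 54.7 kcal/mol; with 1.0 kcal/mol between the two, the barriers are too close to call.

At ωB97M-V/def2-TZVP the barrier is 58.1 kcal/mol for the (trimethylsilyl)methyl member and 56.8 kcal/mol for the 3-methoxyphenyl member: the two lie 1.3 kcal/mol apart, and the 3-methoxyphenyl member has the lower barrier.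

Going from M06-2X/def2-TZVP to ωB97M-V/def2-TZVP, the barrier of the (trimethylsilyl)methyl member moves by +2.4 kcal/mol, that of the 3-methoxyphenyl member by +2.1 kcal/mol: the gap (the 3-methoxyphenyl member's barrier less the (trimethylsilyl)methyl member's) goes from -1.0 kcal/mol to -1.3 kcal/mol and so moves by 0.3 kcal/mol.

Across 320 counted pairs of 264 reactions in this class, 2.4 kcal/mol is the median size of a barrier's move and 0.2 kcal/mol that of a gap's; eight of ten gaps move by 0.4 kcal/mol or less; where the gap is called at M06-2X/def2-TZVP, in 144 pairs, the order holds at ωB97M-V/def2-TZVP in 123, turns in none and is too close to call in 21; this pair is among those counted.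

With a further pair of the class in view, what the gap is at M06-2X/def2-TZVP serves as the estimate at ωB97M-V/def2-TZVP, and 0.4 kcal/mol is what eight of ten keep within; the barriers themselves move at least twice as far: 2.4 kcal/mol in the median against 0.2 kcal/mol; what is counted is how the change of level carries through a pair, not the error of either level.

This pair's own move of the gap, 0.3 kcal/mol, lies within the 0.4 kcal/mol of eight in ten; the order of the two is too close to call at M06-2X/def2-TZVP and called at ωB97M-V/def2-TZVP, with the 3-methoxyphenyl member the lower.

How often such an estimate holds was counted on some computed cases of the class; for further cases it may hold less often.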